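`CC(C)C[C:6]#[C:5][CH2:4][O:7][S:3]C(C)C`

What sits on and beside the reacting atoms? Sulfur S3 carries an isopropyl group and is bound to oxygen O7. O7 is bound to the methylene carbon C4, and C4 is joined to the alkyne carbon C5. The other alkyne carbon, C6, carries an isobutyl chain. The reaction as drawn is `CC(C)C[C:6]#[C:5][CH2:4][O:7][S:3]C(C)C>>CC(C)C[C:6](=[C:5]=[CH2:4])[S@@:3](C(C)C)=[O:7]`.

Which bonds change? The new bond C6-S3 forms and C4-O7 breaks. In the drawing, C5-C4 rises to a double bond and O7-S3 rises to a double bond, while the triple bond C6-C5 drops to a double bond. At the transition state the reacting atoms form a ring of five atoms.

The step drawn here, read from left to right, is a [2,3]-sigmatropic rearrangement of a propargylic sulfenate to an allenyl sulfoxide.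

What might one expect from these structures? One would expect no charges to be created or separated in this step. The forecaster reasoned that the alkyne would have to bend considerably in the five-membered arrangement. It expected this bending to be the main contributor to the barrier. The forecaster argued that a weak sulfur-oxygen single bond and a carbon-oxygen single bond would give way to a strong sulfur-oxygen double bond plus a carbon-sulfur single bond. It judged the change from alkyne to allene to be nearly thermoneutral. It expected the sulfoxide side to lie below the sulfenate on balance.

How high is the barrier? The setting, unless another is named: electronic energy, ωB97M-V/def2-TZVP//B3LYP-D3(BJ)/def2-SVP, the gas phase, with a barrier measured from the reactant at its lowest located minimum. The calculation finds a 24.9 kcal/mol barrier above the reactant at its lowest located minimum, in electronic energy at ωB97M-V/def2-TZVP//B3LYP-D3(BJ)/def2-SVP in the gas phase. The blind forecast of 19.0 kcal/mol for the barrier in electronic energy above the reactant at its lowest located minimum at ωB97M-V/def2-TZVP//B3LYP-D3(BJ)/def2-SVP in the gas phase proved 5.9 kcal/mol too low.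

What becomes of that figure as further terms enter? With the zero-point term in place, the saddle point stands at a 23.1 kcal/mol barrier above the reactant at its lowest located minimum, in electronic energy with zero-point energy at ωB97M-V/def2-TZVP//B3LYP-D3(BJ)/def2-SVP in the gas phase. The next kind of energy brings a 22.9 kcal/mol barrier above the reactant at its lowest located minimum, in enthalpy at ωB97M-V/def2-TZVP//B3LYP-D3(BJ)/def2-SVP in the gas phase.

The free energy of activation is the difference in free energy between the transition state and the reactant, the quantity on which a rate depends. The harmonic treatment yields a 23.5 kcal/mol barrier above the reactant at its lowest located minimum, in free energy (harmonic, 1 atm) at ωB97M-V/def2-TZVP//B3LYP-D3(BJ)/def2-SVP in the gas phase. Its companion at the other standard state is a 23.5 kcal/mol barrier above the reactant at its lowest located minimum, in free energy (harmonic, 1 M) at ωB97M-V/def2-TZVP//B3LYP-D3(BJ)/def2-SVP in the gas phase. The treatment of low modes brings a 23.4 kcal/mol barrier above the reactant at its lowest located minimum, in free energy (low modes after Grimme, 1 atm) at ωB97M-V/def2-TZVP//B3LYP-D3(BJ)/def2-SVP in the gas phase. At the other standard state this becomes a 23.4 kcal/mol barrier above the reactant at its lowest located minimum, in free energy (low modes after Grimme, 1 M) at ωB97M-V/def2-TZVP//B3LYP-D3(BJ)/def2-SVP in the gas phase.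

Where does the step lead? The path ends at a reaction energy of -0.8 kcal/mol between the minima at the two ends of the path, in electronic energy at ωB97M-V/def2-TZVP//B3LYP-D3(BJ)/def2-SVP in the gas phase. The same path also carries a reaction energy of 7.3 kcal/mol between the minima at the two ends of the path, in electronic energy at B3LYP-D3(BJ)/def2-SVP in the gas phase. Reactant and product show a reaction energy of -1.4 kcal/mol between the reactant and the product, each at its lowest located minimum, in electronic energy at ωB97M-V/def2-TZVP//B3LYP-D3(BJ)/def2-SVP in the gas phase. The blind forecast of -18.0 kcal/mol for the reaction energy in electronic energy between the reactant and the product, each at its lowest located minimum at ωB97M-V/def2-TZVP//B3LYP-D3(BJ)/def2-SVP in the gas phase proved 16.6 kcal/mol too low.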